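The bonds to be made and broken can be read from the labelled reaction `[CH3:5][OH:9].CC(C)C[N:2]=[CH2:6]>>[CH2:5]=[O:9].CC(C)C[NH:2][CH3:6]`. As drawn, from left to right, this step is an uncatalysed transfer of two hydrogens from an alcohol to an imine. Two bonds form, H5-C6 and H9-N2, and two break, H5-C5 and O9-H9. The alcohol `[CH3:5][OH:9]` is methanol: C5 carries O9, H5 and two further hydrogens, and O9 carries H9. The imine `[CH2:6]=[N:2]CC(C)C` has a methylene end, C6, double-bonded to N2, and N2 bears an isobutyl group. H9 passes from O9 to N2, and H5 passes from C5 to C6. C5-O9 rises to a double bond, which gives formaldehyde `[CH2:5]=[O:9]`. C6-N2 drops to a single bond, which gives the amine `[CH3:6][NH:2]CC(C)C`, where N2 bears the former H9, the isobutyl group and C6, now a methyl carbon. The barriers told here are electronic energies, all at B3LYP-D3(BJ)/def2-SVP; a barrier is counted from the separated molecules; every structure stays as optimised in the gas phase; a solvent model changes the energy alone. This step's barrier stands at 18.2 kcal/mol in the gas phase and at 19.1 kcal/mol in a conductor-like polarizable continuum model of toluene, and the shift is +0.9 kcal/mol. Among the steps counted for the class, 167 in all, the same change of medium shifts the barrier by +0.8 kcal/mol in the median, and by +0.4 kcal/mol to +1.1 kcal/mol in eight of ten; this step, itself counted, lies within that span. Turning to a further step of this class, the barrier in the gas phase plus 0.8 kcal/mol serves as the estimate of the one in the conductor-like model of toluene; the margin that goes with the estimate is 0.4 kcal/mol (so far does the span reach from its median); the margin is on the shift alone, not on how true the continuum model is. With this step's own numbers the rule reads 18.2 kcal/mol plus 0.8 kcal/mol, or 19.0 kcal/mol; the calculation in the conductor-like model of toluene gives 19.1 kcal/mol, a distance of 0.1 kcal/mol, inside the margin; without the 0.8 kcal/mol of the rule the gap is 0.9 kcal/mol. B3LYP-D3(BJ)/def2-SVP puts this step's gas-phase barrier too low: on the same geometries ωB97M-V/def2-TZVP gives 29.4 kcal/mol.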